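`N#CC[N:1]=[N+:9]=[N-:5].Fc1ccc([C:7]#[CH:3])cc1`

N1-C7 and N5-C3 are the two bonds to make, and nothing has to be broken outright, in `N#CC[N:1]=[N+:9]=[N-:5].Fc1ccc([C:7]#[CH:3])cc1>>N#CC[n:1]1[n:9][n:5][cH:3][c:7]1-c1ccc(F)cc1`. The step drawn here, read from left to right, is a 1,3-dipolar cycloaddition of an azide to an alkyne.

On the left stand two separate molecules. The azide is azidoacetonitrile: a chain of three nitrogens, N1, N9 and N5, drawn with double bonds at N1-N9 and N9-N5, a formal plus charge on the central N9 and a formal minus charge on the end atom N5. N1, the other end of the chain, carries a methylene group, and that methylene carries the cyano group. The alkyne is a terminal one: C3 carries a hydrogen, C7 carries a benzene ring with a fluorine opposite the point of attachment, and C7-C3 is a triple bond.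

On the right stands one neutral molecule, a triazole: a five-membered ring of N1, N9, N5, C3 and C7, with three nitrogens in a row and two carbons side by side. The new bond N1-C7 joins the nitrogen bearing the cyanomethyl group to the carbon bearing the fluorophenyl ring, and the new bond N5-C3 joins the end nitrogen to the carbon bearing the hydrogen. The two substituents stand on neighbouring ring atoms. Written with localised bonds, the ring shows the change at the old multiple bonds: N1-N9 drops to a single bond, and C7-C3 goes from a triple bond to a double bond. The formal charges on N9 and N5 are gone in the product.

The comparison is of electronic energies in the gas phase; both levels are run on one set of geometries, from B3LYP-D3(BJ)/def2-SVP; a reaction energy is the difference between the separate, relaxed molecules of the two sides. For this step the calculation gives a reaction energy of -73.7 kcal/mol at B3LYP-D3(BJ)/def2-SVP and of -65.5 kcal/mol at B3LYP-D3(BJ)/def2-TZVP; the shift is +8.2 kcal/mol. Within the class, over 427 counted steps, shifts run from +7.1 kcal/mol to +9.3 kcal/mol in eight cases of ten, with a median of +8.2 kcal/mol; among those counted, this step lies inside that span. With a further step of this class in hand, the reaction energy at B3LYP-D3(BJ)/def2-TZVP is estimated as the one at B3LYP-D3(BJ)/def2-SVP plus 8.2 kcal/mol, with a margin of 1.1 kcal/mol (how far the span above reaches from its median); that margin is on the change of level alone. On this step -73.7 kcal/mol plus 8.2 kcal/mol gives -65.5 kcal/mol, which is the value computed at B3LYP-D3(BJ)/def2-TZVP to the tenth.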